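`C[CH:9](C)[N:4]=[CH2:7]`

Two methyl groups and one hydrogen, H9, sit on C9, and C9 is bonded to N4, which carries a double bond to the methylene end C7: `C[CH:9](C)[N:4]=[CH2:7]>>C[C-:9](C)[NH+:4]=[CH2:7]`. The class of this step gathers steps that start from one molecule, drawn from two public data sets and recomputed at one level, in each of which, as here, a hydrogen-nitrogen bond forms and a carbon-hydrogen bond breaks. The class takes in which changing bonds share an atom and leaves out all else in a structure; in size the members go up to 9 non-hydrogen atoms.

The starting molecule, `[CH2:7]=[N:4][CH:9](C)C`, is a neutral imine of five non-hydrogen atoms, with an isopropyl group on the nitrogen. In it N4 holds no hydrogen and no formal charge, C9 holds no formal charge, and C7 bears two hydrogens. The step concerns H9 alone among the hydrogens. C9-H9 breaks and N4-H9 forms, so H9 ends on the neighbouring atom of the carbon that held it. At the saddle point, C9, N4 and H9 form a ring of three atoms, and C7 lies outside that ring. The product, `[CH2:7]=[NH+:4][C-:9](C)C`, is an azomethine ylide. New in it are the N4-H9 bond and two formal charges on neighbouring atoms: N4 now bears the former H9 and a plus charge, and C9 bears three bonds and a minus charge.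

The two barriers told here count from the minimum at the reactant end of the path; in this class one molecule passes through the saddle point; all at B3LYP-D3(BJ)/def2-SVP in the gas phase, the geometries and harmonic frequencies too. Vibrations keep half a quantum each even at absolute zero: the zero-point energy; its change on the way to the saddle point goes into the barrier. For this step the calculation gives 62.9 kcal/mol in electronic energy and 59.0 kcal/mol with zero-point energy: its correction is -3.9 kcal/mol. In the 197 steps counted for this class the median correction is -3.7 kcal/mol, four in five from -4.3 kcal/mol to -3.2 kcal/mol; this step's correction lies inside that range. With 3.7 kcal/mol taken off, the electronic barrier met the barrier with zero-point energy within 0.6 kcal/mol in at least four of five counted steps; the same serves for a further step of the class. On this step the rule predicts 59.2 kcal/mol, the calculation finds 59.0 kcal/mol, 0.2 kcal/mol away, inside the margin.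

How often such an estimate holds was counted on some computed cases of the class; for further cases it may hold less often.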